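Start and end carry the same bonds in these notes: nothing forms, nothing breaks, and each molecule finishes as the drawing it began as. The neural network potential OrbMol v2 yielded structures and energies. I have two drawings to compare.

First comes `n1c2ccc(Cl)cc2c(-c2ccc(Cl)cc2)n[c:1]1[C:3](=[O:5])[N:2]1[CH2:4]CCC[CH2:6]1`, case A, where the carbonyl carbon C3 sits on C1 of a quinazoline that also carries a chlorine and a chlorophenyl group, and N2 belongs to a piperidine ring. Next comes `c1c(c[c:11]([cH:8]c1Cl)[C:7](=[O:12])[N:10]1[CH2:13]Cc2c(nc(o2)-c2ccc(F)cn2)[CH2:9]1)C`, case B, where the carbonyl carbon C7 sits on C11 of a benzene ring bearing chlorine and methyl, and N10 belongs to a saturated ring fused to an oxazole, which in turn holds a fluoropyridine.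

At the moving part the two read alike: a carbonyl carbon bonded to an aromatic ring carbon, and a ring nitrogen carrying two methylene carbons. In each the step is a rotation around the carbon-nitrogen bond in a tertiary amide. The differences start at that same spot, though. C1 stands between two ring nitrogens, while C11 stands between two ring carbons. In case B, C9 is bonded to a carbon of the oxazole, while C13 is bonded to a further methylene carbon. The drawing makes C4 and C6 of case A equivalent: the two ends differ only in how the rest is folded.

Now I walk through case A, watching the atoms on N2. C4 and C6 of case A trade places: C4 is on the side of O5 in the first minimum, C6 in the second minimum. C3-N2 of case A reads 1.42 Å in the transition structure, against 1.35 Å in the first minimum and 1.35 Å in the second minimum. The group joined through C3-C1 of case A turns as well.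

The same walk goes around N10. C13 and C9 of case B trade places: C13 is on the side of O12 in the first minimum, C9 in the second minimum. The dihedral angle O12-C7-N10-C13 of case B moves from about 0° through 64° at the saddle point to about 160°. The torsion angle O12-C7-N10-C9 of case B moves from about -155° through -66° in the transition state to about 0°. At the saddle point both groups on N10 of case B lean toward O12, one on each face of the carbonyl plane. C7-N10 of case B moves from 1.37 Å through 1.44 Å at the saddle to 1.37 Å. In the first minimum the angle sum at N10 of case B is 356°, at the transition state about 340°, in the second minimum 357°. A turn about C11-C7 of case B comes with the motion. The departure from flat about C11-C7 of case B is about 45° in the first minimum, about 0° in the transition structure and about 60° in the second minimum. C7-C11 of case B reads 1.49 Å at the transition state, against 1.50 Å in the first minimum and 1.50 Å in the second minimum.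

With the motions in hand, I turn to the energies. Energies are gas-phase electronic energy, counted from the first minimum. The computation shows a barrier of 20.0 kcal/mol for case A, and it gives a climb of 14.2 kcal/mol to the saddle point for case B. A single starting conformer stands behind each barrier. The end minus the start of case A is 0.2 kcal/mol, too little to call one the lower. The second minimum of case B sits 1.3 kcal/mol above the first. The way back in case B comes to a return barrier of case B of 12.9 kcal/mol. The barrier of case A is 5.8 kcal/mol higher than that of case B. That gap sits between a quinazoline with a piperidine and a benzene ring with an oxazole-fused ring. These molecules differ in more than the groups beside the axis. Another note goes in my file about the route itself. A single transition state was found per molecule, and more may exist. The last note concerns where the energies come from. The potential imitates ωB97M-V with def2-TZVPD.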